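Amino and methyl groups stand on or next to every reacting atom of `C/[CH:1]=[C:2](\N)[CH3:3].[H]/[N:4]=[C:6](\C)N>>C[CH:1]([C:2](N)=[CH2:3])[C:6](C)(N)[NH2:4]`. A class means here the same pattern of bonds that form, break or change their order, between the same elements; its members are steps of two public data sets, computed anew. One molecule is the enamine `C/[CH:1]=[C:2](\N)[CH3:3]`. Its carbon-carbon double bond joins C1 to C2. C1 bears a methyl group and one hydrogen. C2 bears an amino group and the methyl carbon C3, whose three hydrogens include H3. C1, C2 and C3 thus make up a three-carbon unit, with the double bond drawn between C1 and C2 and the transferring hydrogen drawn on C3. The other molecule is the amidine `[H]/[N:4]=[C:6](\C)N`. Its carbon C6 carries a methyl group and an amino group, and a double bond joins C6 to N4, which bears one hydrogen. Neither molecule has a drawn ring or a formal charge. Two bonds form: C6-C1 and N4-H3. One bond breaks: C3-H3. Three bonds change their order: C2-C1 drops to a single bond, C3-C2 rises to a double bond, and C6-N4 drops to a single bond. Neither amino nitrogen, on C2 or on C6, is among the atoms whose bonds change. At the saddle point the reacting atoms form a ring of six atoms: C1, C2, C3, H3, N4 and C6. In the product `C[CH:1]([C:2](N)=[CH2:3])[C:6](C)(N)[NH2:4]`, C6, now bonded to C1, bears a methyl group and two amino groups, one of them N4 with the former H3 on it. C1 bears a methyl group and one hydrogen between C2 and C6, and C3 is a methylene end double-bonded to C2, which keeps its amino group. The geometries come from B3LYP-D3(BJ)/def2-SVP; the barriers, electronic energies in the gas phase, count from the separated molecules. This step's barrier reads 35.1 kcal/mol at M06-2X/def2-TZVP and 36.4 kcal/mol at ωB97M-V/def2-TZVP, a move by +1.3 kcal/mol. Eight of ten of the 52 steps of its class computed alike show a move between +0.3 kcal/mol and +2.1 kcal/mol, with a median of +1.4 kcal/mol: this step lies inside that span. A next step of this class computed alike: its barrier at M06-2X/def2-TZVP plus the class's median, give or take 1.1 kcal/mol, is what to expect at ωB97M-V/def2-TZVP: it held in eight of ten or more of these steps. On this step itself 35.1 kcal/mol with the median added gives 36.5 kcal/mol, 0.1 kcal/mol from the 36.4 kcal/mol at ωB97M-V/def2-TZVP: within that allowance; without the median added the miss is 1.3 kcal/mol; this step is itself among the 52 steps counted.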